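Which bonds have to be made and broken in `CC(=O)O[C:1](/[CH:9]=[CH:3]/CCC[CH:5]=[CH2:2])=[CH2:6]>>CC(=O)O[C:1]1=[CH:9][C@H:3]2CCC[C@@H:5]2[CH2:2][CH2:6]1`, and what barrier does the step have?

As drawn, from left to right, this step is an intramolecular Diels-Alder reaction.

Two bonds have to be made: C3-C5 and C6-C2. None has to be broken outright, but four bonds change their order. C9-C1 rises to a double bond. C3-C9, C1-C6 and C5-C2 each drop to a single bond.

Now look at the reactant, which is an open chain. The diene is the run of four carbons C6, C1, C9 and C3: C6 is a methylene end double-bonded to C1, C1 is single-bonded to C9, and C9 is double-bonded to C3. C1 carries the oxygen of an acetate ester, so the diene has an acetoxy group on one of its inner carbons. C9 bears one hydrogen, and C6 bears two hydrogens and no other group. C3 bears one hydrogen and the tether. The dienophile is the double bond between C5 and C2 at the other end of the chain; C2 is a methylene end, and C5 bears one hydrogen. Three methylene groups link C3 to C5, so diene and dienophile belong to one molecule.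

The product `CC(=O)O[C:1]1=[CH:9][C@H:3]2CCC[C@@H:5]2[CH2:2][CH2:6]1` holds a new six-membered ring of C1, C9, C3, C5, C2 and C6, fused along C3-C5 to a five-membered ring made up of C3, C5 and the three methylene groups of the tether. C3 and C5 are now stereocentres at the ring fusion, each bearing one hydrogen. C6 and C2 are now neighbouring methylene groups in the ring. C1 still carries the acetate oxygen, now on the double bond to C9.

Counted from the reactant at its lowest located minimum: electronic energies, gas phase, geometries from B3LYP-D3(BJ)/def2-SVP throughout.

The barrier of this step: 29.0 kcal/mol at B3LYP/def2-SVP; 21.7 kcal/mol at B3LYP-D3(BJ)/def2-SVP; the move, -7.3 kcal/mol.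

For that change the class's median is -7.3 kcal/mol over 329 steps computed alike; eight of ten lie between -9.0 kcal/mol and -4.6 kcal/mol; this step lies inside that span.

What to allow for on a next step of this class computed alike: 2.7 kcal/mol around the barrier at B3LYP/def2-SVP with the class's median added, as in eight of ten or more of these steps.

For this step the sum is 21.7 kcal/mol and the barrier at B3LYP-D3(BJ)/def2-SVP 21.7 kcal/mol: 0.0 kcal/mol apart, within the allowance.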